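For the step `c1cccnc1Nc1cc[c:5]([CH:4]C)cc1.S([CH:3]=[CH2:6])(c1ccccc1)(=O)=O>>S(=O)(c1ccccc1)([CH:3][CH2:6][C@@H:4]([c:5]1ccc(cc1)Nc1ccccn1)C)=O`, how high is the barrier and how long is C4-C6 at the saddle?

The forecaster thought that the radical at C4 should be well stabilized by delocalization into the aryl ring and by electron donation from the para amino group. It reasoned that part of this stabilization would have to be given up at the transition state, which should cost reactivity. The forecaster expected the sulfonyl group to stabilize the new radical only modestly. It also reasoned that radical and alkene would be well matched in polarity, and it thought that charge transfer toward the sulfone should lower the barrier. The forecaster judged that the methyl group on C4 would matter little because attack at the terminal methylene should keep its effect small. It expected an early to moderately early transition state, with the forming bond somewhat long. The forecaster reasoned that the two partners would be appreciably bound to each other through stacking of the aromatic rings and contacts between the sulfonyl oxygens and the amine hydrogen. It concluded that part of this binding would be lost at the saddle point, and that this loss should add to the barrier.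

As drawn, C4 carries a methyl group and the ring carbon C5, while C3 carries the sulfonyl group and C6 is the methylene end of the alkene. Between the reactants and the product one new bond forms, C4-C6, and C6-C3 turns into a single bond. The step is an addition of a carbon radical to an alkene that bears an acceptor group.

Barriers start from the complex of the two partners, as gas-phase electronic energy. Energies and coordinates rest on OrbMol v2, a neural network potential.

The calculation finds a barrier of 14.0 kcal/mol. The blind forecast of 13.0 kcal/mol for the barrier turned out 1.0 kcal/mol too low. The step comes with a -11.1 kcal/mol reaction energy between the minima at either end. Just one starting arrangement and conformer of the partners was followed.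

Now the geometry. The alkene bond of the sulfone shows C6-C3 measuring 1.32 Å at the reactant end, C6-C3 at 1.36 Å at the saddle point and C6-C3 at 1.48 Å at the end of the path. The bond between the radical carbon and the ring shows a C4-C5 separation of 1.41 Å at the path's start, C4-C5 at 1.44 Å in the transition structure and C4-C5 at 1.51 Å at the path's product end. The new bond has a C4-C6 distance of 1.55 Å at the product end of the path. The question posed above has its answer in C4-C6 at 2.14 Å in the transition state. The guess of 2.30 Å for C4-C6 ended up 0.16 Å too long. The potential was trained to match ωB97M-V/def2-TZVPD.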